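`N#CC[N:5]=[N+:2]=[N-:4].COC(=O)C[C:7]#[CH:9]>>COC(=O)C[c:7]1[n:4][n:2][n:5](CC#N)[cH:9]1`

`C=C[N:5]=[N+:2]=[N-:4].COC(=O)C[C:7]#[CH:9]>>C=C[n:5]1[n:2][n:4][c:7](CC(=O)OC)[cH:9]1`

As drawn, from left to right, either reaction is a 1,3-dipolar cycloaddition of an azide to an alkyne.

The alkyne is the same in the cyanomethyl member and in the vinyl member: its end carbon C9 carries a hydrogen, and its inner carbon C7 carries a methylene joined to a methyl ester. The azide chain is the same too, three nitrogens in a row. N5 carries the substituent, N2 is the middle nitrogen with the formal plus charge, and N4 is the end nitrogen with the formal minus charge. In both reactions two bonds form, N5-C9 and N4-C7, and none is drawn as breaking. The alkyne's two carbons and the three azide nitrogens all end up in the new ring. The one thing that changes is the group on N5, an atom that gains a bond. In the cyanomethyl member that group is a methylene carrying a cyano group, and the methylene is the atom bonded to N5. In the vinyl member it is a carbon-carbon double bond, attached to N5 through one of its carbons. Each product is a triazole, a ring of three nitrogens and two carbons, with the ester side chain on one ring carbon and a hydrogen on the other. One ring nitrogen carries the cyanomethyl group in the cyanomethyl member's product and the vinyl group in the vinyl member's product.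

Gaps of 1.0 kcal/mol or less are left uncalled; either member's barrier starts from the separated molecules; every barrier below is an electronic energy in the gas phase; the geometries come from B3LYP-D3(BJ)/def2-SVP for both levels.

At M06-2X/def2-TZVP, the cyanomethyl member has a barrier of 21.9 kcal/mol and the vinyl member one of 23.1 kcal/mol; between the two lies a gap of 1.2 kcal/mol, the cyanomethyl member being the lower.

The barriers at ωB97M-V/def2-TZVP are 19.1 kcal/mol for the cyanomethyl member and 20.4 kcal/mol for the vinyl member: the cyanomethyl member has the lower one, by 1.3 kcal/mol.

With the change of level the cyanomethyl member's barrier moves by -2.8 kcal/mol and the vinyl member's by -2.7 kcal/mol; the vinyl member's barrier less the cyanomethyl member's makes a gap of +1.2 kcal/mol before the change and of +1.3 kcal/mol after, a move of 0.1 kcal/mol.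

Taking the counted pairs of the class together, 420 pairs of 327 reactions, the sizes of the moves have these medians: 2.6 kcal/mol for a barrier, 0.1 kcal/mol for a gap; for eight of ten gaps the move is 0.3 kcal/mol or less; 229 of the pairs have a gap that is called at M06-2X/def2-TZVP: at ωB97M-V/def2-TZVP the order is kept in 217 of these, turned round in none and too close to call in 12; the count holds this pair too.

As for a further pair of this class, the gap at ωB97M-V/def2-TZVP is usually found within 0.3 kcal/mol of the gap at M06-2X/def2-TZVP; against a gap's 0.1 kcal/mol, a barrier's own median move is 2.6 kcal/mol: twice as much or more; these numbers are on the change of level alone, not on how true either level is.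

For this pair the gap's move is 0.1 kcal/mol: within the 0.3 kcal/mol of eight in ten; the cyanomethyl member has the lower barrier at M06-2X/def2-TZVP and at ωB97M-V/def2-TZVP alike: the order holds.

How often such an estimate holds was counted on some computed cases of the class; for further cases it may hold less often.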